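`C/[N:2]=[CH:6]/[CH:5]=[CH:7]\[O:4][C:3](=O)c1ccc([N+](=O)[O-])cc1>>C[N:2](/[CH:6]=[CH:5]\[CH:7]=[O:4])[C:3](=O)c1ccc([N+](=O)[O-])cc1`

`COc1cccc([C:3](=O)[O:4]/[CH:7]=[CH:5]\[CH:6]=[N:2]\C)c1>>COc1cccc([C:3](=O)[N:2](C)/[CH:6]=[CH:5]\[CH:7]=[O:4])c1`

As drawn, from left to right, either reaction is a 1,5-shift of an acyl group from oxygen to nitrogen.

The 4-nitrophenyl member and the 3-methoxyphenyl member share the same reacting chain. A methyl group sits on N2, and N2 is joined by a double bond to C6. C6 is joined by a single bond to C5, C5 by a double bond to C7, and C7 by a single bond to O4. O4 carries the acyl carbon C3, which bears a carbonyl oxygen and an aryl group. Each reactant is an enol ester at the oxygen end of the chain and an imine at the nitrogen end. In the same step, N2-C3 forms and O4-C3 breaks. Along the chain, C6-C5 and C7-O4 each rise to a double bond, while N2-C6 and C5-C7 each drop to a single bond. The one group that is changed is the aryl group on C3, an atom that gains one bond and loses another. In the 4-nitrophenyl member, a nitro group stands on the ring carbon three ring bonds from the carbon attached to C3. In the 3-methoxyphenyl member, a methoxy group stands two ring bonds from that carbon. Each of these two groups lies further off from the reacting atoms, on the ring. Each product is an amide: N2 carries the methyl group, the acyl carbon C3 and the chain through C6. At the far end of that chain, C7 is an aldehyde carbon with O4 as its carbonyl oxygen.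

A gap is called only where it is larger than 1.0 kcal/mol; both kinds of energy are asked on one set of geometries, optimised at B3LYP-D3(BJ)/def2-SVP, with the harmonic frequencies from there; for either member a barrier is the height above the reactant at its lowest located minimum; the level and the medium stay the same throughout: B3LYP-D3(BJ)/def2-SVP, in the gas phase; a zero-point-corrected energy holds the electronic energy and the zero-point energy of the harmonic vibrations. In electronic energy one finds a barrier of 11.0 kcal/mol for the 4-nitrophenyl member and of 12.9 kcal/mol for the 3-methoxyphenyl member; the gap is 1.9 kcal/mol, and the lower barrier is the 4-nitrophenyl member's. In the zero-point-corrected energy the calculation gives 10.9 kcal/mol for the 4-nitrophenyl member and 12.4 kcal/mol for the 3-methoxyphenyl member, a gap of 1.5 kcal/mol with the 4-nitrophenyl member as the lower. The change from electronic energy to the zero-point-corrected energy moves the 4-nitrophenyl member's barrier by -0.1 kcal/mol and the 3-methoxyphenyl member's by -0.5 kcal/mol; taken as the 3-methoxyphenyl member's barrier less the 4-nitrophenyl member's, the gap is +1.9 kcal/mol in electronic energy and +1.5 kcal/mol in the zero-point-corrected energy, a move of 0.4 kcal/mol. With 171 pairs of 150 reactions of this class counted, the same change of the kind of energy moves a barrier by 0.2 kcal/mol in the median and a pair's gap by 0.1 kcal/mol, sizes without sign; eight of ten gaps move by 0.3 kcal/mol or less; where the gap is called in electronic energy, in 104 pairs, the order holds in the zero-point-corrected energy in 100, turns in none and is too close to call in 4; the count holds this pair too. For a further pair of this class, the gap in electronic energy stands for the gap in the zero-point-corrected energy, give or take 0.3 kcal/mol in eight cases of ten; a barrier by itself moves by 0.2 kcal/mol in the median, at least twice as far as a gap (0.1 kcal/mol); these numbers are on the change of the kind of energy alone, not on how true the harmonic treatment is. Worked on this pair: a move of 0.4 kcal/mol, beyond the 0.3 kcal/mol that eight of ten keep; the pair's order holds: the 4-nitrophenyl member has the lower barrier in electronic energy and in the zero-point-corrected energy.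

How often such an estimate holds was counted on some computed cases of the class; for further cases it may hold less often.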